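`C[CH2:4][OH:5].COC(=O)C[C@H](C)[CH:3]=[O:6]>>C[CH:4]=[O:5].COC(=O)C[C@H](C)[CH2:3][OH:6]`

`C[CH2:4][OH:5].C[C@@H](Br)[CH:3]=[O:6]>>C[CH:4]=[O:5].C[C@@H](Br)[CH2:3][OH:6]`

The pair shown is made of two reactions of a single class: each time, from left to right as drawn, an uncatalysed transfer of two hydrogens from an alcohol to a carbonyl group.

The single change between the two aldehydes is one substituent: the (methoxycarbonyl)methyl member carries a (methoxycarbonyl)methyl group where the bromo member carries a bromine atom. On the left-hand side of each reaction stand ethanol and the aldehyde. In ethanol, C4 is the carbon that bears the hydroxyl group, and O5 is the hydroxyl oxygen. In the aldehyde, C3 is the carbonyl carbon and O6 its oxygen. On the right-hand side stand acetaldehyde and a primary alcohol. The right-hand side has two bonds that the left-hand side lacks, H4-C3 and H5-O6. Two bonds of the left-hand side are gone, H4-C4 and O5-H5. C4-O5 rises to a double bond, and C3-O6 drops to a single bond. The changed group stands on none of these atoms. On the left-hand side it sits on the carbon next to the aldehyde carbon C3, and on the right-hand side on that carbon again, now next to the alcohol carbon C3. The (methoxycarbonyl)methyl group is attached there through its methylene carbon, which is bonded to the ester carbonyl carbon. The bromine atom is bonded there directly.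

Both reaction energies are defined alike: the difference between the separate, relaxed molecules of the two sides, with the left-hand side subtracted; which member has the lower, that is the more negative, reaction energy is said only for differences above 1.0 kcal/mol; only the level changes; the reaction energies stay electronic and in the gas phase; the structures of reactants and products were optimised once, at B3LYP-D3(BJ)/def2-SVP, and both levels use them.

At B3LYP-D3(BJ)/def2-SVP the (methoxycarbonyl)methyl member shows a reaction energy of -3.4 kcal/mol, the bromo member one of -4.1 kcal/mol, 0.7 kcal/mol from each other: no lower member is named.

The (methoxycarbonyl)methyl member has a reaction energy of -1.8 kcal/mol at B3LYP-D3(BJ)/def2-TZVP, the bromo member one of -3.7 kcal/mol; the bromo member's reaction energy is the lower of the two, by 1.9 kcal/mol.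

Run the bromo member's reaction forwards and the (methoxycarbonyl)methyl member's backwards, on paper: the energy of that exchange is the bromo member's reaction energy less the (methoxycarbonyl)methyl member's.

Between B3LYP-D3(BJ)/def2-SVP and B3LYP-D3(BJ)/def2-TZVP the shifts in reaction energy are +1.6 kcal/mol for the (methoxycarbonyl)methyl member, +0.4 kcal/mol for the bromo member: the difference goes from -0.7 kcal/mol to -1.9 kcal/mol, a change of 1.2 kcal/mol.

Within the class (249 counted pairs from 225 reactions), 0.4 kcal/mol is the median size of a difference's change, 1.0 kcal/mol that of a reaction energy's shift; in eight pairs out of ten the change is 0.8 kcal/mol or less; a lower member is named at B3LYP-D3(BJ)/def2-SVP in 157 pairs; at B3LYP-D3(BJ)/def2-TZVP that member stays lower in 146, gives way in none, and the call is too close in 11; the pairs counted for the class include this pair.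

If a pair is a new one of this class, the difference at B3LYP-D3(BJ)/def2-SVP serves as the estimate at B3LYP-D3(BJ)/def2-TZVP, to within 0.8 kcal/mol eight times out of ten; in 146 of the 157 ranked pairs the lower member stays the same; single reaction energies are shifted at least twice as much, 1.0 kcal/mol against 0.4 kcal/mol in the median; agreement between the two settings is counted; the accuracy of either level is a separate matter.

For this pair the rule is off by 1.2 kcal/mol, a miss outside the 0.8 kcal/mol that covers eight pairs in ten; the call is too close at B3LYP-D3(BJ)/def2-SVP; at B3LYP-D3(BJ)/def2-TZVP the lower reaction energy belongs to the bromo member.

How often such an estimate holds was counted on some computed cases of the class; for further cases it may hold less often.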